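At the reactant end of the path lies one open-chain molecule, `N#CCC[CH2:1][C:3](=O)[CH:9]=[N+:4]=[N-:5]`. Read it from the left. A cyano group starts the chain, three methylene carbons come next, and the last of these is C1. C1 is bonded to the carbonyl carbon C3. C3 carries its oxygen and is bonded on its other side to C9, a carbon with one hydrogen. C9 carries the diazo group: N4 is bonded to C9, N5 stands at the end of the chain, N4 has a formal plus charge and N5 a formal minus charge. No ring is drawn anywhere in this molecule.

The step as drawn is `N#CCC[CH2:1][C:3](=O)[CH:9]=[N+:4]=[N-:5]>>N#CCC[CH2:1][CH:9]=[C:3]=O.[N:4]#[N:5]`. As drawn, from left to right, this step is a Wolff rearrangement. The right-hand side holds two molecules. One is `N#CCC[CH2:1][CH:9]=[C:3]=O`, in which C1 is bonded to C9, C9 is double-bonded to C3, and C3 is double-bonded to its oxygen. The other is `[N:4]#[N:5]`, made of N4 and N5 alone. The cyano group and the two methylene carbons beside it look the same on both sides of the arrow.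

Setting the two sides against each other gives the list of changes. C1-C9 forms. C1-C3 breaks. C9-N4 breaks. C3-C9 rises to a double bond, and N4-N5 rises to a triple bond. So two bonds break and one forms: C1 changes its partner from C3 to C9, and C9 gives up N4.

Two things are open. Where along the path does the transition state lie? And do C1-C9, C1-C3 and C9-N4 change together or one after the other?

Two matters of bookkeeping come in here. Energies are given in electronic energy at B3LYP-D3(BJ)/def2-SVP in the gas phase, unless something else is named, and a barrier is counted from the minimum at the reactant end of the path. Also, by bond order is meant the Wiberg bond order in the IAO basis, by charge the IAO charge.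

Three contacts are worth watching in the molecule: the gap between C1 and C9, the bond C1-C3, and the bond C9-N4. One structure to look at has all three in view. 24% into the stretch of the path in which the bonds change, the electronic energy at B3LYP-D3(BJ)/def2-SVP in the gas phase stands at 42.1 kcal/mol above the minimum at the reactant end of the path; C1-C9 is 2.36 Å long (bond order 0.07), C1-C3 is 1.55 Å long (0.90), C9-N4 is 1.94 Å long (0.48).

Next comes the top of the path. Where is it? The transition state comes at 42% of the stretch of the path in which the bonds change, and judged by how far the bond changes have come, the transition state is central. What does it cost to reach that saddle point? The calculation has the climb as a barrier in electronic energy above the minimum at the reactant end of the path at B3LYP-D3(BJ)/def2-SVP in the gas phase that comes to 45.0 kcal/mol. Beside it stands a barrier in electronic energy above the minimum at the reactant end of the path at ωB97M-V/def2-TZVP//B3LYP-D3(BJ)/def2-SVP in the gas phase that comes to 34.9 kcal/mol.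

Now the question of sequence. Along the path the bonds change in one stage. Along the path C1-C9 lags behind C9-N4, and along the path C9-N4 changes before C1-C3. C9-N4 is half changed at 17% of the stretch of the path in which the bonds change.

Then the eye goes back to C1 and its two carbon partners, C3 and C9, and to N4. 98% into the stretch of the path in which the bonds change, the electronic energy at B3LYP-D3(BJ)/def2-SVP in the gas phase stands at 0.9 kcal/mol above the minimum at the reactant end of the path; C1-C9 is 1.58 Å long (bond order 0.91), C1-C3 is 2.14 Å long (0.09), C9-N4 is 2.97 Å long (0.00). The point at 98% of that stretch is not the path's end: its energy stands 23.7 kcal/mol above the minimum at the product end of the path. The step has a reaction energy of -22.8 kcal/mol in electronic energy between the minima at the two ends of the path at B3LYP-D3(BJ)/def2-SVP in the gas phase. On the same geometries the more reliable ωB97M-V/def2-TZVP gives this step a reaction energy of -33.3 kcal/mol.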